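`C[C:7](Cl)=[C:6]=O.[CH2:3]=[O:9]>>C[C@@:7]1(Cl)[C:6](=O)[O:9][CH2:3]1`

`CC[C:7](C)=[C:6]=O.[CH2:3]=[O:9]>>CC[C@:7]1(C)[C:6](=O)[O:9][CH2:3]1`

Each of the two reactions drawn here, read from left to right, is a [2+2] cycloaddition of a ketene with a carbonyl compound to a beta-lactone.

The single change between the two drawings is one group on C7: the chloro member carries a chlorine there, and the ethyl member carries an ethyl group. In both ketenes, C7 also bears a methyl group and is double-bonded to C6, and C6 is double-bonded to its own oxygen. The partner in both reactions is formaldehyde, with C3 double-bonded to O9. Two bonds form: C7-C3 and C6-O9. C7-C6 drops to a single bond, and so does C3-O9; neither is lost. The changed group sits directly on C7, an atom of the new C7-C3 bond. Each product is a beta-lactone with a four-membered ring. That ring runs from C7 through C6 and O9 to C3 and back to C7. C6 is now the carbonyl carbon, and C7 holds the methyl group and the chlorine or ethyl group.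

The energies at both levels rest on the geometries optimised at B3LYP-D3(BJ)/def2-SVP; at 1.0 kcal/mol or less a gap counts as too close to call; the barriers are given in electronic energy, in the gas phase; both members' barriers are counted from the separated molecules.

At B3LYP-D3(BJ)/def2-SVP the calculation gives 16.7 kcal/mol for the chloro member and 21.0 kcal/mol for the ethyl member; the chloro member's is the lower by 4.3 kcal/mol.

At B3LYP-D3(BJ)/def2-TZVP, the chloro member has a barrier of 18.9 kcal/mol and the ethyl member one of 23.4 kcal/mol, a gap of 4.5 kcal/mol with the chloro member as the lower.

The barriers move by +2.2 kcal/mol for the chloro member and by +2.4 kcal/mol for the ethyl member between B3LYP-D3(BJ)/def2-SVP and B3LYP-D3(BJ)/def2-TZVP; taken as the ethyl member's barrier less the chloro member's, the gap is +4.3 kcal/mol at B3LYP-D3(BJ)/def2-SVP and +4.5 kcal/mol at B3LYP-D3(BJ)/def2-TZVP, a move of 0.2 kcal/mol.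

Taking the counted pairs of the class together, 461 pairs of 357 reactions, barriers move by 2.8 kcal/mol in the median, gaps by 0.4 kcal/mol, each taken without its sign; in eight of ten pairs the gap moves by 0.8 kcal/mol at most; where the gap is called at B3LYP-D3(BJ)/def2-SVP, in 338 pairs, the order holds at B3LYP-D3(BJ)/def2-TZVP in 323, turns in none and is too close to call in 15; this pair is one of those counted.

Turning to a further pair of the class, the gap at B3LYP-D3(BJ)/def2-TZVP is usually found within 0.8 kcal/mol of the gap at B3LYP-D3(BJ)/def2-SVP; a single barrier is another matter: its median move, 2.8 kcal/mol, is at least twice the gap's, 0.4 kcal/mol; none of these numbers says how accurate either level is.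

For this pair the gap's move is 0.2 kcal/mol: within the 0.8 kcal/mol that covers eight cases of ten; the chloro member has the lower barrier at B3LYP-D3(BJ)/def2-SVP and at B3LYP-D3(BJ)/def2-TZVP alike: the order holds.

How often such an estimate holds was counted on some computed cases of the class; for further cases it may hold less often.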